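`COC[C:5]1=[CH:8][C:6](=O)[C@@H:2]1[Si](C)(C)C>>COC/[C:5]([CH:8]=[C:6]=O)=[CH:2]\[Si](C)(C)C`

`C[Si](C)(C)[C@@H:2]1[C:6](=O)[CH:8]=[C:5]1c1ccccn1>>C[Si](C)(C)/[CH:2]=[C:5](\c1ccccn1)[CH:8]=[C:6]=O`

The two reactions drawn here belong to one class: read from left to right, each is an electrocyclic ring opening of a cyclobutenone to a vinylketene.

In the methoxymethyl member and the 2-pyridyl member alike, the reactant is a cyclobutenone: a four-membered carbon ring with a ketone, a ring double bond and a trimethylsilyl group. The ring atoms in order are C2, C6, C8 and C5. C2 bears a hydrogen and the trimethylsilyl group, C6 is the carbonyl carbon, C8 bears a hydrogen, and C5 is joined to C8 by the ring double bond. In both reactions C6-C2 breaks and the ring opens. As drawn, C6-C8 rises to a double bond, C5-C2 rises to a double bond, and C8-C5 drops to a single bond. The carbon-oxygen double bond on C6 is drawn alike on both sides. The one changed group sits on C5: a methoxymethyl group, attached through its methylene carbon, in the methoxymethyl member, and a 2-pyridyl group, attached through the ring carbon next to the pyridine nitrogen, in the 2-pyridyl member. C5 is a ring atom but neither end of the breaking bond; it is bonded to C2, one end of that bond, and stands at the junction of C8-C5 and C5-C2. The products are vinylketenes, in which C6 is the ketene carbon, double-bonded to oxygen and to C8, and the changed group stays on C5.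

Each structure is the one optimised in the gas phase, and the solvent model is laid on it by a single point; gaps of 1.0 kcal/mol or less are left uncalled; the numbers compared are electronic energies at B3LYP-D3(BJ)/def2-SVP; for either member a barrier is the height above the reactant at its lowest located minimum. In the gas phase the calculation gives 26.0 kcal/mol for the methoxymethyl member and 24.9 kcal/mol for the 2-pyridyl member; the gap is 1.1 kcal/mol, and the lower barrier is the 2-pyridyl member's. In a conductor-like polarizable continuum model of acetonitrile one finds a barrier of 27.6 kcal/mol for the methoxymethyl member and of 26.2 kcal/mol for the 2-pyridyl member; the 2-pyridyl member's is the lower by 1.4 kcal/mol. Between the gas phase and the conductor-like model of acetonitrile the two barriers move by +1.6 kcal/mol (the methoxymethyl member) and +1.3 kcal/mol (the 2-pyridyl member); the gap, the 2-pyridyl member's barrier less the methoxymethyl member's, goes from -1.1 kcal/mol to -1.4 kcal/mol: a move of 0.3 kcal/mol. Taking the counted pairs of the class together, 350 pairs of 307 reactions, a barrier's move has a median size of 1.4 kcal/mol, a gap's move one of 0.4 kcal/mol, and eight of ten gaps move by no more than 0.7 kcal/mol; among the 237 pairs with a called gap in the gas phase the order is the same in the conductor-like model of acetonitrile for 213, the other way round for none and too close to call for 24; this pair is one of those counted. As for a further pair of this class, take the gap in the gas phase as the estimate of the gap in the conductor-like model of acetonitrile, usually to within 0.7 kcal/mol; a single barrier is another matter: its median move, 1.4 kcal/mol, is at least twice the gap's, 0.4 kcal/mol; what is counted is how the change of medium carries through a pair, not the error of the continuum model. Here the gap moves by 0.3 kcal/mol and so lies within the 0.7 kcal/mol that eight of ten keep; and the order stands: the lower barrier is the 2-pyridyl member's in the gas phase and in the conductor-like model of acetonitrile.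

How often such an estimate holds was counted on some computed cases of the class; for further cases it may hold less often.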